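The groups on the reacting atoms come straight off the drawing: `C[N:1]=[C:3]=Nc1ccco1.C[C:4](=[O:6])[OH:5]>>C[NH:1]/[C:3](=N/c1ccco1)[O:6][C:4](C)=[O:5]`. As drawn, from left to right, this step is an addition of a carboxylic acid to a carbodiimide over a ring of six, giving the O-acylisourea. In the carbodiimide, N1 carries a methyl group, and the central carbon C3 holds two double bonds, one to N1 and one to the other nitrogen. That other nitrogen bears a furan ring, attached through the ring carbon next to the ring oxygen. C3 itself carries only these two nitrogens. The acid is acetic acid: C4 bears a methyl group, a double bond to O6 and a single bond to O5, and O5 carries H5. Two bonds form, N1-H5 and C3-O6, and one breaks, O5-H5. N1-C3 drops to a single bond. O6-C4 drops to a single bond as well, and C4-O5 rises to a double bond. In the product, N1 carries its methyl group, the former H5 and C3, while C3 holds N1, O6 and a double bond to the nitrogen bearing the furan ring. Every structure stays as optimised in the gas phase; a solvent model changes the energy alone; barriers are heights above the separated molecules; all barriers rest on electronic energies from B3LYP-D3(BJ)/def2-SVP. The barrier of this step is 7.5 kcal/mol in a conductor-like polarizable continuum model of acetonitrile, 8.6 kcal/mol in the SMD (solvation model based on density) continuum model of acetonitrile; the shift with the change of model is +1.1 kcal/mol. With 47 steps of this class counted, this change of model moves the barrier by +0.9 kcal/mol in the median; +0.6 kcal/mol to +1.2 kcal/mol covers eight of ten steps; this step is one of the counted; it lies within that span. With a further step of the class in view, its barrier in the conductor-like model of acetonitrile plus 0.9 kcal/mol stands for the one in the SMD model of acetonitrile; the margin on that is 0.3 kcal/mol, the span's greatest distance from the median; the margin is on the shift alone, not on how true either model is. This step's barrier by the rule is 7.5 kcal/mol plus 0.9 kcal/mol, which is 8.4 kcal/mol, while the SMD model of acetonitrile gives 8.6 kcal/mol, so that 0.2 kcal/mol lies between the two, inside the margin; with nothing added the gap would be 1.1 kcal/mol. On the same geometries the more reliable ωB97M-V/def2-TZVP puts this step's gas-phase barrier 6.1 kcal/mol higher than B3LYP-D3(BJ)/def2-SVP does.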